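`C[C:1](=[CH2:2])[C:6](C)=[O:8].C1C[CH:4]=[CH:9]O1`

Let us start with the bonds. Two bonds have to be made: C2-C9 forms and O8-C4 forms. You can read the partners off the drawings. One is the enone `C[C:1](=[CH2:2])[C:6](C)=[O:8]`, in which C2, C1, C6 and O8 make a chain of four atoms. The other is the cyclic enol ether `C1C[CH:4]=[CH:9]O1`, a ring of five atoms holding C4 and C9. What happens to the bonds in between? C2-C1 drops to a single bond, C6-O8 drops to a single bond, and C9-C4 drops to a single bond, while C1-C6 rises to a double bond. The product is `C[C:1]1=[C:6](C)[O:8][C@H:4]2CCO[C@H:9]2[CH2:2]1`, two rings sharing the pair C4 and C9.

What does the saddle point look like? The reacting atoms form a ring of six atoms there, and the approach is endo.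

Now you want an energy, and an energy needs a convention. For everything that comes next, barriers are counted from the separated molecules; unless something else is named they are given in electronic energy, in the gas phase, at B3LYP-D3(BJ)/def2-SVP. That is also the level at which the saddle point and the minima on both sides were optimised; every other level is a single point on those structures.

How high is the climb at the geometry's own level? The calculation finds a 21.1 kcal/mol barrier in electronic energy above the separated molecules at B3LYP-D3(BJ)/def2-SVP in the gas phase. And what lies on the far side? The product side shows a reaction energy in electronic energy between the separate, relaxed molecules of the two sides at B3LYP-D3(BJ)/def2-SVP in the gas phase that comes to -27.8 kcal/mol.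

How far does the number differ once you change the level? Take the other basis sets with the same functional to begin with. One single point yields a 20.8 kcal/mol barrier in electronic energy above the separated molecules at B3LYP-D3(BJ)/6-31G(d)//B3LYP-D3(BJ)/def2-SVP in the gas phase, and going from B3LYP-D3(BJ)/def2-SVP to B3LYP-D3(BJ)/6-31G(d)//B3LYP-D3(BJ)/def2-SVP, in electronic energy in the gas phase, moves the barrier, counted from the separated molecules, by 0.3 kcal/mol, which counts as about the same. The next one yields a 25.9 kcal/mol barrier in electronic energy above the separated molecules at B3LYP-D3(BJ)/def2-TZVP//B3LYP-D3(BJ)/def2-SVP in the gas phase. As for the shift, going from B3LYP-D3(BJ)/def2-SVP to B3LYP-D3(BJ)/def2-TZVP//B3LYP-D3(BJ)/def2-SVP, in electronic energy in the gas phase, raises the barrier, counted from the separated molecules, by 4.8 kcal/mol.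

Now the other functionals. Staying with the basis set of the geometry, going from B3LYP-D3(BJ)/def2-SVP to ωB97X-D/def2-SVP//B3LYP-D3(BJ)/def2-SVP, in electronic energy in the gas phase, raises the barrier, counted from the separated molecules, by 4.2 kcal/mol. What about the remaining two levels? One of them has a 29.1 kcal/mol barrier in electronic energy above the separated molecules at M06-2X/def2-TZVP//B3LYP-D3(BJ)/def2-SVP in the gas phase. Here going from B3LYP-D3(BJ)/def2-SVP to M06-2X/def2-TZVP//B3LYP-D3(BJ)/def2-SVP, in electronic energy in the gas phase, raises the barrier, counted from the separated molecules, by 7.9 kcal/mol. For the last level, going from B3LYP-D3(BJ)/def2-SVP to ωB97M-V/def2-TZVP//B3LYP-D3(BJ)/def2-SVP, in electronic energy in the gas phase, raises the barrier, counted from the separated molecules, by 8.1 kcal/mol.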